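The bonds to make in `COC(=O)C[N+:1](=[CH2:2])[O-:4].C/[CH:6]=[CH:5]\CC#N>>COC(=O)C[N:1]1[CH2:2][C@H:5](CC#N)[C@H:6](C)[O:4]1` are C2-C5 and O4-C6. Together they close a ring of five atoms: N1, C2, C5, C6 and O4. On the way, C2-N1 drops to a single bond and C5-C6 drops to a single bond.

What is changed? The alkene here carries a cyanomethyl group on C5 and a methyl group on C6. In `COC(=O)C[N+:1](=[CH2:2])[O-:4].C/[CH:6]=[CH:5]\C(F)(F)F>>COC(=O)C[N:1]1[CH2:2][C@@H:5](C(F)(F)F)[C@@H:6](C)[O:4]1` the group on C5 is trifluoromethyl, and the rest of the reaction is drawn alike. The varied group thus sits directly on an atom that gains a bond, and C6, the neighbour of that atom, gains the other one.

This leaves several questions open. How high is the barrier with each group? Does the group on C5 touch C2-C5 in a way that O4-C6 does not share? What charge sits on the two alkene carbons on the way through, and where does each reaction end?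

The barrier is the place to begin. The setting, unless another is named: electronic energy, ωB97M-V/def2-TZVP//B3LYP-D3(BJ)/def2-SVP, the gas phase, with a barrier measured from the separated molecules. In the calculation, going from the trifluoromethyl member to the cyanomethyl member raises the barrier in electronic energy above the separated molecules at ωB97M-V/def2-TZVP//B3LYP-D3(BJ)/def2-SVP in the gas phase by 2.7 kcal/mol, from 7.2 kcal/mol to 9.9 kcal/mol.

Now the transition state of each member, and the two new bonds within it. How do they stand against each other? Charges are IAO charges and bond orders are Wiberg bond orders in the IAO basis, at B3LYP-D3(BJ)/def2-SVP. The trifluoromethyl member is the one to open with. C2-C5 and O4-C6 are about equally far along at the transition state of the trifluoromethyl member, and the calculation finds a synchronicity of 0.99 at the transition state of the trifluoromethyl member. At the transition state of the cyanomethyl member, C2-C5 and O4-C6 are about equally far along, and the same point has a synchronicity of 0.94 at the transition state of the cyanomethyl member. Across the pair, the two members are about the same in the mean share of their change in bond order that the two forming bonds have made, the charge on C2 and the charge on O4, all at the transition state.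

Where on the path do these saddle points lie? The transition state is early in both members.

What, then, sits on the two carbons of the old alkene? Take the carbon that bears the varied group: the charge on C5 at the transition state of the cyanomethyl member, -0.18 e, is more positive than that at the transition state of the trifluoromethyl member, -0.26 e. For its neighbour, the trifluoromethyl member shows C6 with a charge of -0.03 e at the transition state of the trifluoromethyl member, and the cyanomethyl member shows C6 with a charge of -0.05 e at the transition state of the cyanomethyl member.

Where does the step end once the ring has closed? The reaction energy in electronic energy between the separate, relaxed molecules of the two sides at ωB97M-V/def2-TZVP//B3LYP-D3(BJ)/def2-SVP in the gas phase for the trifluoromethyl member, -40.1 kcal/mol, and that for the cyanomethyl member, -39.5 kcal/mol, are about the same.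

The two barriers can be read once more with the method used for the geometries. The barrier in electronic energy above the separated molecules at B3LYP-D3(BJ)/def2-SVP in the gas phase for the trifluoromethyl member, 0.5 kcal/mol, is lower than that for the cyanomethyl member, 3.8 kcal/mol.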